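What does this step do to its bonds, and how high is its barrier?

Start with what sits on the reacting atoms in `COC(C[N+:7]([B-:5](F)(F)[CH2:3][CH:1]=[CH2:6])=[CH2:2])OC>>COC(C[N:7]([B:5](F)F)[CH2:2][CH2:6][CH:1]=[CH2:3])OC`: B5 carries two fluorines, N7, and the allyl group through its methylene end C3, and it bears the formal negative charge. As drawn, from left to right, this step is a transfer of the allyl group from boron to the imine carbon within the adduct of an allylborane with an imine, over a ring of six, giving an aminoborane.

N7 bears the formal positive charge and has three neighbours: B5, the methylene carbon C2 joined by a double bond, and a methylene linked to a carbon with two methoxy groups. C2 and C6 each carry two hydrogens. C1 carries one hydrogen and stands between C6 and C3, with a double bond to C6.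

The new bond C6-C2 forms between the two methylene ends, and C3-B5 breaks. Along the allyl chain, C6-C1 drops to a single bond and C1-C3 rises to a double bond. N7-C2 drops to a single bond. New in the product are a chain on N7 that runs from C2 through C6 to a terminal alkene, and a neutral boron with three neighbours, the two fluorines and N7.

Electronic energies in the gas phase, barriers from the reactant at its lowest located minimum; both levels on geometries from B3LYP-D3(BJ)/def2-SVP. This step's numbers are for its boat transition state. This step's barrier is 15.2 kcal/mol at M06-2X/def2-TZVP and 16.8 kcal/mol at ωB97M-V/def2-TZVP: it moves by +1.6 kcal/mol. In its class the 192 steps computed alike have a median move of +0.9 kcal/mol; between +0.5 kcal/mol and +1.2 kcal/mol fall eight of ten moves: this step lies over the upper end of that span. For a next step computed alike, put the ωB97M-V/def2-TZVP barrier at the M06-2X/def2-TZVP barrier plus the class's median, allowance 0.4 kcal/mol: the sum lay that near in eight of ten or more of the steps counted. Left as it stands, this step's 15.2 kcal/mol at M06-2X/def2-TZVP lies 1.6 kcal/mol from its barrier at ωB97M-V/def2-TZVP; the class's median added gives a sum of 16.1 kcal/mol, 0.7 kcal/mol away: outside the allowance. This step is itself among the 192 steps counted.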